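In `CC(=O)[C:1]1([OH:6])[NH:5][CH:3]1C` a three-membered ring holds C1, N5 and C3. C1 bears both a hydroxyl group, made of O6 and H6, and an acetyl group, whose carbonyl carbon stands directly on the ring. C3 bears a methyl group and one hydrogen, and N5 bears one hydrogen. The partner `[O:2]=[CH2:9]` is formaldehyde, with C9 doubly bonded to O2 and carrying two hydrogens. The reaction as drawn is `CC(=O)[C:1]1([OH:6])[NH:5][CH:3]1C.[O:2]=[CH2:9]>>CC(=O)[C:1](=[O:6])[NH:5][CH:3](C)[CH2:9][OH:2]`. What changes in this step is this: a carbon-carbon bond forms, a hydrogen-oxygen bond forms, a carbon-carbon bond breaks, a hydrogen-oxygen bond breaks, a carbon-oxygen single bond becomes a double bond and a carbon-oxygen double bond becomes a single bond; the class of this step holds steps that start from two molecules, taken from a public data set and computed anew, that share one pattern of such changes with it. The class takes in which changing bonds share an atom and leaves out all else in a structure; in size the members go up to 10 non-hydrogen atoms. Two bonds break, C3-C1 and O6-H6, and two form, C3-C9 and O2-H6. The loss of C3-C1 opens the three-membered ring, and C3, the ring carbon with the methyl group, is joined to the formaldehyde carbon through the new bond C3-C9. H6 leaves O6 and ends on O2, the oxygen of the former formaldehyde. C1-O6 rises to a double bond, and C9-O2 drops to a single bond. At the saddle point, six of the seven named atoms form a ring, and the remaining labelled atom lies outside it. The product `CC(=O)[C:1](=[O:6])[NH:5][CH:3](C)[CH2:9][OH:2]` is an open chain. What is new in it is an amide carbonyl at C1, bonded to N5 and directly to the acetyl carbon, and a hydroxymethyl group on C3, made of C9 and O2, with the former H6 on O2. Both barriers are electronic energies in the gas phase, counted from the separated molecules, on geometries from B3LYP-D3(BJ)/def2-SVP. This step's barrier is 28.8 kcal/mol at M06-2X/def2-TZVP and 30.3 kcal/mol at ωB97M-V/def2-TZVP: it moves by +1.5 kcal/mol. Its class, 119 steps computed alike, has a median of +1.4 kcal/mol for that change, with eight of ten from -0.2 kcal/mol to +2.2 kcal/mol: this step lies inside that span. A median move of +1.4 kcal/mol is less than the scatter around it: the allowance counts for more than the median; take the barrier at M06-2X/def2-TZVP of a next step computed alike and add the median of its class; the barrier at ωB97M-V/def2-TZVP should lie within 1.6 kcal/mol of that: in the class itself that held for eight of ten or more of the steps. With nothing added this step's barriers at M06-2X/def2-TZVP and at ωB97M-V/def2-TZVP lie 1.5 kcal/mol apart; the class's median added gives a sum of 30.2 kcal/mol, 0.1 kcal/mol away: within the allowance. This step is one of the 119 steps counted.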